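In `C1CC(/[CH:6]=[CH:2]\[CH2:8][N:1]=[N+:3]=[N-:4])C1>>C1CC([C@@H:6]([N:4]=[N+:3]=[N-:1])[CH:2]=[CH2:8])C1`, the two carbons that take part at the ends of the reacting chain carry different groups: C6 bears a cyclobutyl group and one hydrogen, and C8 bears the azide group through N1 and two hydrogens. The step drawn here, read from left to right, is a [3,3]-sigmatropic shift of an allylic azide (Winstein rearrangement).

The reactant is an allylic azide with a cis double bond between C6 and C2, the cyclobutyl group and C8 being drawn on the same side of it. In its azide group, N1 is the nitrogen joined to carbon; N3 is the central atom with the formal positive charge, and N4 is the terminal atom with the formal negative charge. The product is an allylic azide as well, in which C6 is a stereocentre, drawn as a single configuration. It carries hydrogen, the cyclobutyl group, N4 and the vinyl group made up of C2 and C8, with C8 as the terminal methylene end. In the azide group of the product, N4 is the nitrogen joined to carbon, and the formal negative charge stands on the terminal atom N1. The new bond on the product side is N4-C6, and the bond gone is N1-C8. C2-C6 drops to a single bond, and C8-C2 rises to a double bond.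

A reaction energy is the difference between the reactant and the product, each at its lowest located minimum; only the level of the energy changes: the geometries are those of B3LYP-D3(BJ)/def2-SVP; the energies are electronic, in the gas phase. At B3LYP-D3(BJ)/def2-SVP this step's reaction energy is 0.5 kcal/mol; at ωB97M-V/def2-TZVP it is -0.6 kcal/mol: a shift of -1.1 kcal/mol; the reaction energy's sign turns between the two levels. In this class, with 108 steps counted, the shift has its median at -1.6 kcal/mol; -2.5 kcal/mol to -0.5 kcal/mol holds eight of ten; this step, one of those counted, lies inside that span. On a further step of the class, take 1.6 kcal/mol off its reaction energy at B3LYP-D3(BJ)/def2-SVP to estimate the one at ωB97M-V/def2-TZVP, allowing 1.1 kcal/mol, as far as that span reaches from the median; such a margin covers the move from one level to the other and says nothing of the error left at the second. This step by the rule: 0.5 kcal/mol less 1.6 kcal/mol comes to -1.1 kcal/mol, against -0.6 kcal/mol at ωB97M-V/def2-TZVP; 0.5 kcal/mol apart, inside the margin.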